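Five atoms make up the ring in which the bonds change, and the drawn reaction carries their labels: `COC[N:2]=[N+:5]=[N-:4].Fc1cc(F)cc([C:1]#[CH:9])c1>>COC[n:2]1[n:5][n:4][c:1](-c2cc(F)cc(F)c2)[cH:9]1`.

As drawn, from left to right, this step is a 1,3-dipolar cycloaddition of an azide to an alkyne.

Which atoms meet? On one side stands the chain N2, N5, N4 of the azide, with the methoxymethyl group on N2. On the other side stand C1 and C9 of the alkyne, joined by a triple bond, with the difluorophenyl ring on C1 and a hydrogen on C9. The two new bonds are N2-C9 and N4-C1, and they close the ring. The aryl group therefore ends up on the ring carbon bonded to N4, and the methoxymethyl group stays on N2.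

How high is the saddle point on the way to that ring? Here the level is ωB97M-V/def2-TZVP//B3LYP-D3(BJ)/def2-SVP in the gas phase, energies are told in electronic energy and a barrier is measured from the separated molecules, save where something else is named. Reaching the saddle point takes a 19.6 kcal/mol barrier at ωB97M-V/def2-TZVP//B3LYP-D3(BJ)/def2-SVP in the gas phase, in electronic energy, above the separated molecules.

Is that the only way to count the climb? The two partners also form a complex, and this minimum at the reactant end of the path is a starting point of its own. From there the calculation has a 24.0 kcal/mol barrier at ωB97M-V/def2-TZVP//B3LYP-D3(BJ)/def2-SVP in the gas phase, in electronic energy, above the complex of the two partners.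

How far apart do the two zeros lie on the level used for the geometries? Counted from the complex of the two partners the barrier in electronic energy at B3LYP-D3(BJ)/def2-SVP in the gas phase is 6.5 kcal/mol higher than counted from the separated molecules. The depth of the complex is no sharp number here: in a double-zeta basis close partners borrow each other's basis functions, and that lowers both the complex and the transition state by a few kcal/mol against the separated molecules.

What becomes of the barrier when the geometries stay and the energy method is replaced? On the geometries optimised at B3LYP-D3(BJ)/def2-SVP, the saddle point's and those of the minima on both sides, the barrier in electronic energy above the separated molecules in the gas phase comes to 14.1 kcal/mol at B3LYP-D3(BJ)/def2-SVP, 13.3 kcal/mol at B3LYP-D3(BJ)/6-31G(d), 19.3 kcal/mol at M06-2X/6-311+G(d,p), 13.7 kcal/mol at PBE0-D3(BJ)/def2-SVP and 19.6 kcal/mol at ωB97M-V/def2-TZVP.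

Each of these values can then be set against the level of the geometries. One comparison keeps the functional and replaces the basis set: going from B3LYP-D3(BJ)/def2-SVP to B3LYP-D3(BJ)/6-31G(d)//B3LYP-D3(BJ)/def2-SVP, in electronic energy in the gas phase, moves the barrier, counted from the separated molecules, by 0.8 kcal/mol: the two values count as about the same. Another keeps the basis set and replaces the functional: going from B3LYP-D3(BJ)/def2-SVP to PBE0-D3(BJ)/def2-SVP//B3LYP-D3(BJ)/def2-SVP, in electronic energy in the gas phase, moves the barrier, counted from the separated molecules, by 0.4 kcal/mol: the two values count as about the same. A third replaces both: going from B3LYP-D3(BJ)/def2-SVP to M06-2X/6-311+G(d,p)//B3LYP-D3(BJ)/def2-SVP, in electronic energy in the gas phase, raises the barrier, counted from the separated molecules, by 5.2 kcal/mol.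

Where does the step lead? It leads to the closed ring, `COC[n:2]1[cH:9][c:1](-c2cc(F)cc(F)c2)[n:4][n:5]1`, with N2 and C9 bonded and N4 and C1 bonded.

The step shows a -67.5 kcal/mol reaction energy at B3LYP-D3(BJ)/def2-SVP in the gas phase, in electronic energy, between the minima at the two ends of the path.

The step ends with a -69.6 kcal/mol reaction energy at ωB97M-V/def2-TZVP//B3LYP-D3(BJ)/def2-SVP in the gas phase, in electronic energy, between the minima at the two ends of the path.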